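The structures of `C1(O)CC[N:7](CC1)CCNc1c(cc(-c2ccccc2)nn1)C.[CH2:2](C=C)[Br:8]>>C=C[CH2:2][N@+:7]1(CCNc2nnc(-c3ccccc3)cc2C)CC[C@H](O)CC1.[Br-:8]` place N7 in a six-membered saturated ring that bears a hydroxyl group, with a two-carbon chain on N7 running to an amino group on a ring with two adjacent nitrogens, a methyl group and a phenyl group. N7 has three carbon neighbours in the substrate. In the allyl bromide, C2 is a methylene group that holds Br8 and a vinyl group. Between the two sides N7-C2 forms and C2-Br8 breaks; in the product N7 has four carbon neighbours and a formal positive charge, and Br8 stands alone as bromide. As drawn, the step is an SN2 attack on an alkyl halide by a tertiary amine. How high is the saddle point of this step, in which kind of energy, and counted from what? For what comes next, numbers mean gas-phase electronic energy, measured from the separated molecules, except where stated. Both energies and geometries come from OrbMol v2, which is a neural network potential. On that footing the calculation shows a 17.7 kcal/mol barrier, in electronic energy, above the isolated molecules. The next kind of energy available here is free energy, taken with the low modes after Grimme. That treatment places each vibration between an oscillator and a free rotor: the softer the vibration, the closer to the rotor. The barrier measured from the separated molecules rises by 15.0 kcal/mol when free energy (298 K and 1 atm, low modes treated after Grimme) is used instead of electronic energy. The same saddle point carries a 32.7 kcal/mol barrier, in free energy, above the isolated molecules. The other question is the zero. Two partners offer two of them: the separated molecules and the pair held in contact. From the two partners' complex the electronic barrier is 4.7 kcal/mol higher than from the isolated molecules. Measured that way, the saddle point stands at a 22.4 kcal/mol barrier, in electronic energy, above the partners' complex. Beside it, the free-energy count gives a 25.1 kcal/mol barrier, in free energy, above the complex of both partners. The path was traced from one initial conformer. The potential approximates ωB97M-V in def2-TZVPD.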